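Start with what the drawing itself can tell: `CC(C)[C:4]1=[CH:1][CH2:7][S:6](=O)(=O)[CH2:5][CH:10]=[CH:3]1>>CC(C)/[C:4]([CH:1]=[CH2:7])=[CH:3]/[CH:10]=[CH2:5].O=[S:6]=O`. The seven-membered ring holds one sulfur, S6, which carries two oxygens and is bonded to two methylene carbons, C7 and C5. Each methylene carbon has an alkene carbon of the ring next to it: C1 beside C7, C10 beside C5. The isopropyl group stands on C4, and it stays there on the right-hand side, where C4 belongs to the middle double bond of the chain.

Which bonds have to change? C7-S6 and C5-S6 break, so the sulfur leaves with both its oxygens. Along the carbon chain, C7-C1 rises to a double bond and C1-C4 drops to a single bond; C4-C3 rises to a double bond and C3-C10 drops to a single bond; C10-C5 rises to a double bond.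

The step drawn here, read from left to right, is a cheletropic loss of sulfur dioxide from a 2,7-dihydrothiepine 1,1-dioxide to a hexa-1,3,5-triene whose middle double bond is cis along the chain.

The drawing holds no energy, and a barrier belongs to a level. The saddle point and the minima on both sides were optimised at B3LYP-D3(BJ)/def2-SVP in gas phase; every other level here is a single point on those geometries. How high is the barrier at the geometry's own level? What separates the two sides? And how far do these numbers differ at the other levels?

Energies are given in electronic energy at B3LYP-D3(BJ)/def2-SVP in the gas phase, unless something else is named, and a barrier is counted from the reactant at its lowest located minimum. The calculation finds a barrier in electronic energy above the reactant at its lowest located minimum at B3LYP-D3(BJ)/def2-SVP in the gas phase that comes to 21.4 kcal/mol. Between the two sides stands a reaction energy in electronic energy between the separate, relaxed molecules of the two sides at B3LYP-D3(BJ)/def2-SVP in the gas phase that comes to 14.1 kcal/mol.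

What does the dispersion term contribute to the barrier? At B3LYP-D3(BJ)/def2-SVP, in electronic energy, the D3(BJ) dispersion term raises the barrier, counted from the reactant at its lowest located minimum, by 1.8 kcal/mol.

The next level to test leaves out that term and keeps the basis set. There the climb is a barrier in electronic energy above the reactant at its lowest located minimum at B3LYP/def2-SVP//B3LYP-D3(BJ)/def2-SVP in the gas phase that comes to 19.6 kcal/mol. For the two sides, this level has a reaction energy in electronic energy between the separate, relaxed molecules of the two sides at B3LYP/def2-SVP//B3LYP-D3(BJ)/def2-SVP in the gas phase that comes to 5.0 kcal/mol.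

What happens when the basis set is exchanged as well? The answer for the saddle point is a barrier in electronic energy above the reactant at its lowest located minimum at B3LYP/6-31G(d)//B3LYP-D3(BJ)/def2-SVP in the gas phase that comes to 21.7 kcal/mol. The two sides come out with a reaction energy in electronic energy between the separate, relaxed molecules of the two sides at B3LYP/6-31G(d)//B3LYP-D3(BJ)/def2-SVP in the gas phase that comes to 8.5 kcal/mol. Measured against the geometry's own level, going from B3LYP-D3(BJ)/def2-SVP to B3LYP/6-31G(d)//B3LYP-D3(BJ)/def2-SVP, in electronic energy in the gas phase, moves the barrier, counted from the reactant at its lowest located minimum, by 0.3 kcal/mol, which counts as about the same.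

Two levels remain, each with another functional and another basis set than the geometry's own. One of them brings a barrier in electronic energy above the reactant at its lowest located minimum at M06-2X/def2-TZVP//B3LYP-D3(BJ)/def2-SVP in the gas phase that comes to 35.8 kcal/mol. Its figure for the two sides is a reaction energy in electronic energy between the separate, relaxed molecules of the two sides at M06-2X/def2-TZVP//B3LYP-D3(BJ)/def2-SVP in the gas phase that comes to 22.5 kcal/mol. How large is the shift? Going from B3LYP-D3(BJ)/def2-SVP to M06-2X/def2-TZVP//B3LYP-D3(BJ)/def2-SVP, in electronic energy in the gas phase, raises the barrier, counted from the reactant at its lowest located minimum, by 14.4 kcal/mol.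

The remaining level brings a barrier in electronic energy above the reactant at its lowest located minimum at PBE0-D3(BJ)/def2-TZVP//B3LYP-D3(BJ)/def2-SVP in the gas phase that comes to 35.1 kcal/mol. For the two sides it has a reaction energy in electronic energy between the separate, relaxed molecules of the two sides at PBE0-D3(BJ)/def2-TZVP//B3LYP-D3(BJ)/def2-SVP in the gas phase that comes to 29.5 kcal/mol. And its shift? Going from B3LYP-D3(BJ)/def2-SVP to PBE0-D3(BJ)/def2-TZVP//B3LYP-D3(BJ)/def2-SVP, in electronic energy in the gas phase, raises the barrier, counted from the reactant at its lowest located minimum, by 13.7 kcal/mol.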